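What could the forecaster see? The drawn structures, the list of bonds that change, the method and the medium. What could it not see? Any energy, any length, any bond order. I start from the same place.

The reactant is `C=[C:3]([O:4][CH2:8]C)[NH:1]N`. C3 carries the ethoxy oxygen O4 and the hydrazine nitrogen N1. The ethyl carbon C8 hangs on O4. The products are `C[CH2:8][NH:1]N` and `C=[C:3]=[O:4]`. I read off the changes. C8-N1 forms. C8-O4 breaks. N1-C3 breaks. The reacting atoms C8, O4, C3 and N1 close a ring of four at the transition state. That much is plain from the drawing.

Now the forecast. The forecaster pictured an internal substitution at C8, with N1 attacking and O4 leaving. It reasoned that a ring of four atoms would badly distort the line of attack at C8. It mistakenly thought that the oxygen lone pair would have to be pulled out of conjugation with C3 at the same moment; it is the attacking N1 that must give up its conjugation, while O4 gains π bonding to C3. The forecaster judged such constrained alkyl shifts to be costly in themselves, and it thought the ketene product would add to the cost. It expected some help from a good nucleophile and a small unbranched ethyl group. It expected none of the relief that a ring of six would offer. The forecaster concluded that the barrier should be large. For C8-N1 it expected a bond still long at the saddle point, since nitrogen would be approaching a saturated carbon in a tight array. For N1-C3 it expected a clear stretch short of full rupture, since the ketene character should develop along with the departure of nitrogen. The forecaster assumed both changes to be roughly midway, and it guessed a central transition state.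

Now I go through the calculation. Geometry comes ahead of energy. The optimised saddle point has C8-N1 at 2.24 Å at the transition state. On that distance, the forecast of 2.05 Å for C8-N1 is 0.19 Å shorter than the calculated value. Next the bond from nitrogen to C3. In the minimum I find N1-C3 at 1.39 Å at the reactant end of the path, and further on N1-C3 at 1.46 Å at the transition state. The forecast of 1.90 Å for N1-C3 is 0.44 Å longer than the calculated value.

How high is the climb? I fix the convention once: unless something else is named, an energy here is an electronic energy at ωB97M-V/def2-TZVP on geometries from B3LYP-D3(BJ)/def2-SVP in the gas phase, and a barrier is counted from the minimum at the reactant end of the path. The computed path shows a barrier of 70.7 kcal/mol in electronic energy above the minimum at the reactant end of the path at ωB97M-V/def2-TZVP//B3LYP-D3(BJ)/def2-SVP in the gas phase. Set against this, the blind forecast of 55.0 kcal/mol for the barrier in electronic energy above the minimum at the reactant end of the path at ωB97M-V/def2-TZVP//B3LYP-D3(BJ)/def2-SVP in the gas phase lies 15.7 kcal/mol under the calculated value.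

How far have the bonds come? A word on the measure: the charges are IAO charges and the bond orders are of Wiberg's kind, in the IAO basis, at B3LYP-D3(BJ)/def2-SVP. I take them one by one. C8-O4 has covered 65% of the way to its product bond order at the transition state. C8-N1 has covered 34% of the way to its product bond order. N1-C3 has covered 17% of the way to its product bond order. Over all of them, on average the three forming and breaking bonds stand at 39% of their change in bond order. As to where the saddle point lies, the blind forecast that the transition state would be central does not hold: the saddle point is early.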